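What does the transition state of this step look like, and how high is its barrier? The step as drawn is `C1(c2ccccc2)(CC#CC[N:9](CCC)CCC)SCCCS1.[CH3:2][Br:8]>>CCC[N+:9](CC#CCC1(c2ccccc2)SCCCS1)([CH3:2])CCC.[Br-:8]`. As drawn, the step is an SN2 attack on an alkyl halide by a tertiary amine.

On the left side, the substrate holds N9, a nitrogen with three carbon substituents: two propyl groups and a methylene group attached to the alkyne. The other end of the alkyne carries a second methylene group. That group is joined to a carbon that bears a phenyl ring and belongs to a six-membered ring with two sulfur atoms. The bromomethane holds C2, with three hydrogens and Br8 attached. On the right side, N9 bears four carbon substituents and Br8 stands alone as bromide. One bond forms, N9-C2, and one breaks, C2-Br8. Both changes meet at C2, the methyl carbon. No bond of the alkyne, the phenyl ring or the sulfur ring changes.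

What angle do N9, C2 and Br8 make at the saddle point? The optimised structure has an angle N9-C2-Br8 of 179° at the saddle point. How long are the two changing bonds? For comparison, the calculation shows C2-Br8 at 1.94 Å at the start of the path, alongside N9-C2 measuring 1.50 Å at the path's product end. The saddle point itself shows N9-C2 at 1.97 Å and C2-Br8 at 2.46 Å at the saddle.

How much bonding does each of them carry in that structure? Here, GFN2-xTB supplied both the charges and the Wiberg bond orders. The transition state has a bond order of 0.38 for N9-C2 in the transition structure and a bond order of 0.56 for C2-Br8. Which partner supplies the electrons for N9-C2? In this structure, the substrate has given up charge at the transition state, and the bromomethane has taken up charge at the transition state.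

How high, then, is this step? The neural network potential OrbMol v2 produced structures and energies. For the height, gas-phase electronic energy is meant, measured from the complex of the two partners, where nothing else is named. The calculation gives a 24.6 kcal/mol barrier. The barrier rests on a single starting conformer. The potential mimics ωB97M-V with def2-TZVPD.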